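Let us start with what the forecaster could see, and what not. On the board were the two drawn structures, the list of bonds that change, the method and the medium. No energy, no length, no bond order of the calculation was on view.

The reactant is `[H]/N=C(/NC[CH3:3])[C:2]#[N:6]`, the product `[H]/N=C1/NC[CH2:3]/[C:2]1=[N:6]\[H]`. We read them as drawn. An ethyl group hangs on the amine nitrogen, and its methyl end is C3. The cyano group, C2 and N6, hangs on the amidine carbon. In the product C3 is joined to C2, so a five-membered ring has closed. H3 has left the methyl carbon and now stands on N6. In bonds: C3-C2 forms, N6-H3 forms, C3-H3 breaks. The cyano group of the reactant is drawn as an imine in the product.

Now the reasoning from the structures alone. The forecaster reasoned that the four atoms C3, H3, N6 and C2 have to act within one cramped arrangement. It reasoned that such an arrangement would give poor overlap for the new carbon-carbon bond. The forecaster thought the methyl group carries nothing that would weaken its bond to hydrogen or make the carbon a willing attacker. It thought the cyano group would be an indifferent partner too. The forecaster judged that the amidine nitrogen in between would open no ionic detour. From all this one would expect a very costly climb, and the forecaster expected it to be eased somewhat by the comfortable size of the new ring and by the conjugation of the product.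

For the geometry, the forecaster assumed that the bond given up by H3 and the bond taken up by H3 would be of like strength. It reasoned that the hydrogen should therefore sit close to midway between C3 and N6, with both partial bonds stretched. The forecaster concluded that the saddle point would be central.

We turn to the calculation, and we begin where the hydrogen starts. The reactant minimum has C3-H3 at 1.10 Å at the reactant end of the path. At the saddle point, where the reacting atoms form a ring of four, the optimised structure has C3-H3 at 1.59 Å at the transition state. On this breaking bond, the forecast of 1.38 Å for C3-H3 came out 0.21 Å too short. The acceptor side comes next, and there we find N6-H3 at 1.38 Å. The forecast of 1.35 Å for N6-H3 came out 0.03 Å too short, which counts as a hit. For reference, the finished bond is N6-H3 at 1.03 Å at the product end of the path. The ring-closing contact is C3-C2 at 2.02 Å at the transition state, against C3-C2 at 1.52 Å at the product end of the path.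

How far have the bonds come? A word on terms: by bond order is meant the Wiberg bond order in the IAO basis, by charge the IAO charge, at B3LYP-D3(BJ)/def2-SVP. In these terms C3-H3 stands at 82% of its change in bond order at the transition state, while N6-H3 stands at 27% of its change in bond order. For the carbon-carbon bond, C3-C2 stands at 37% of its change in bond order. Two statements come out of this: C3-H3 is further along than N6-H3 at the transition state, and at the transition state, C3-C2 is less advanced than C3-H3. The cyano group itself keeps a C2-N6 bond order of 2.13 at the transition state. The hydrogen in flight is worth a look as well, going from H3 with a charge of 0.13 e at the reactant end of the path to H3 with a charge of 0.38 e at the transition state. Its acceptor goes from N6 with a charge of -0.20 e at the reactant end of the path to N6 with a charge of -0.39 e at the transition state. Across the three bonds, on average the three forming and breaking bonds stand at 49% of their change in bond order, and the calculation attaches a synchronicity of 0.66 at the transition state. Along the path as a whole, the path has a single stage. As to where the saddle point lies, the blind forecast that the transition state would be central holds: the saddle point is central.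

That leaves the energies. The convention for them: unless something else is named, an energy here is an electronic energy at ωB97M-V/def2-TZVP on geometries from B3LYP-D3(BJ)/def2-SVP in the gas phase, and a barrier is counted from the minimum at the reactant end of the path. Between the two ends we have a reaction energy in electronic energy between the minima at the two ends of the path at ωB97M-V/def2-TZVP//B3LYP-D3(BJ)/def2-SVP in the gas phase that comes to -6.8 kcal/mol. For the climb, the geometry method itself gives an 89.0 kcal/mol barrier in electronic energy above the minimum at the reactant end of the path at B3LYP-D3(BJ)/def2-SVP in the gas phase. A second functional yields a 91.7 kcal/mol barrier in electronic energy above the minimum at the reactant end of the path at M06-2X/def2-TZVP//B3LYP-D3(BJ)/def2-SVP in the gas phase. The reference value is a 91.6 kcal/mol barrier in electronic energy above the minimum at the reactant end of the path at ωB97M-V/def2-TZVP//B3LYP-D3(BJ)/def2-SVP in the gas phase. Set against that number, the blind forecast of 62.0 kcal/mol for the barrier in electronic energy above the minimum at the reactant end of the path at ωB97M-V/def2-TZVP//B3LYP-D3(BJ)/def2-SVP in the gas phase came out 29.6 kcal/mol too low.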